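One reactant, `C[CH2:5][NH:1]/[N:11]=[CH:7]\[NH2:3]`, carries an ethyl group on N1, and its methylene carbon C5 is the atom bound to that nitrogen. N1 is bonded to N11, N11 is double-bonded to C7, and C7 carries the amino nitrogen N3 with its hydrogen H3. The other reactant, `[NH:9]=[CH2:10]`, is an imine in which N9 is double-bonded to the methylene carbon C10. The reaction as drawn is `[NH:9]=[CH2:10].C[CH2:5][NH:1]/[N:11]=[CH:7]\[NH2:3]>>[H]/[N:3]=[CH:7]/[N:11]=[N:1]/[H].C[CH2:5][CH2:10][NH2:9]`. Two bonds form, C10-C5 and N9-H3, and two break, C5-N1 and H3-N3. N11-N1 rises to a double bond and C7-N3 rises to a double bond, while C7-N11 drops to a single bond and C10-N9 drops to a single bond. The ethyl group thus passes from N1 to C10, and H3 passes from N3 to N9. The reacting atoms form a ring of eight atoms at the transition state, running from C10 through C5, N1, N11, C7, N3 and H3 to N9.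

From the structures one would expect the alkyl transfer to be costly. The forecaster reasoned that C5-N1 would be largely broken while C10-C5 would be only partly made. The saturated carbon C5 was thought to have nothing that could stabilise a partial bond at both ends. The hydrogen H3 should move easily between two nitrogens, and its shift should run ahead of the cleavage of C5-N1. The forecaster concluded that this cleavage would dominate the barrier. The transition state should then be late, and the path should run in two stages: hydrogen transfer, then alkyl shift.

The path itself comes from the calculation. Unless something else is named, an energy here is an electronic energy at B3LYP-D3(BJ)/def2-SVP in the gas phase, and a barrier is counted from the complex of the two partners; by bond order is meant the Wiberg bond order in the IAO basis. Along the path, C5-N1 is the bond to look at. 24% into the stretch of the path in which the bonds change, the electronic energy at B3LYP-D3(BJ)/def2-SVP in the gas phase stands at 50.8 kcal/mol above the complex of the two partners; C10-C5 is 2.59 Å long (bond order 0.03), N9-H3 is 1.59 Å long (0.17), C5-N1 is 1.95 Å long (0.81), H3-N3 is 1.04 Å long (0.73). Where on the path does the transition state lie? The transition state comes at 52% of the stretch of the path in which the bonds change. The saddle point defines a barrier in electronic energy above the complex of the two partners at B3LYP-D3(BJ)/def2-SVP in the gas phase that comes to 78.3 kcal/mol. The same structure gives a barrier in electronic energy above the complex of the two partners at ωB97M-V/def2-TZVP//B3LYP-D3(BJ)/def2-SVP in the gas phase that comes to 87.3 kcal/mol. On the height of the climb, the blind forecast of 42.0 kcal/mol for the barrier in electronic energy above the complex of the two partners at B3LYP-D3(BJ)/def2-SVP in the gas phase lies 36.3 kcal/mol under the calculated value. The blind forecast that the transition state would be late holds: judged by how far the bond changes have come, the transition state is late.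

In what order do the bonds change? Along the path H3-N3 changes before C10-C5. Along the path H3-N3 and N9-H3 change together. For the bond that breaks at C5, along the path C5-N1 changes before C10-C5. Concerning the timing, the blind forecast that H3-N3 would change before C5-N1 along the path stays open: the calculation does not settle it. The forecast that the path would run in two stages does not hold: the path runs in one stage.

Attention now turns to C10-C5, the new carbon-carbon bond. 75% into the stretch of the path in which the bonds change, the electronic energy at B3LYP-D3(BJ)/def2-SVP in the gas phase stands at 71.4 kcal/mol above the complex of the two partners; C10-C5 is 2.12 Å long (bond order 0.64), N9-H3 is 1.03 Å long (0.82), C5-N1 is 2.47 Å long (0.13), H3-N3 is 1.87 Å long (0.09). The point at 75% of that stretch is not the path's end: its energy stands 56.5 kcal/mol above the minimum at the product end of the path. The step shows a reaction energy in electronic energy between the minima at the two ends of the path at B3LYP-D3(BJ)/def2-SVP in the gas phase that comes to 14.9 kcal/mol.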